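In the step `Cl/[CH:7]=[CH:1]/[CH:4]=[CH2:9].O=C/[CH:2]=[CH:5]/Cl>>O=C[C@@H:2]1[C@H:7](Cl)[CH:1]=[CH:4][CH2:9][C@H:5]1Cl`, two bonds have to be made, C9-C5 and C7-C2, and no pair of atoms has to be parted outright.

As drawn, from left to right, this step is a Diels-Alder reaction.

On the left stand two open-chain molecules. One of them, `[CH2:9]=[CH:4]/[CH:1]=[CH:7]/Cl`, is a chain of four carbons in the order C7, C1, C4, C9, with double bonds at C7-C1 and C9-C4 and a single bond at C4-C1; C7 bears a chlorine and one hydrogen, and C9 is a methylene end. The other, `O=C/[CH:2]=[CH:5]/Cl`, has its double bond at C5-C2, with a formyl group on C2 and a chlorine on C5, drawn on opposite sides of that bond. On the right stands a single molecule, `O=C[C@@H:2]1[C@H:7](Cl)[CH:1]=[CH:4][CH2:9][C@H:5]1Cl`, with a ring of six carbons in the order C2, C7, C1, C4, C9, C5. The new bond C9-C5 joins the methylene end to the chlorine-bearing carbon of the other partner, and the new bond C7-C2 joins the chlorine-bearing end of the chain to the formyl-bearing carbon. C7-C1, C9-C4 and C5-C2 each drop to a single bond, and C4-C1 rises to a double bond. C2, C5 and C7 are stereocentres in the product, each with its configuration as drawn.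

Each reaction energy is taken between the separate, relaxed molecules of the two sides; both levels are run on one set of geometries, from B3LYP-D3(BJ)/def2-SVP; electronic energies in the gas phase are used throughout. For this step the calculation gives a reaction energy of -43.7 kcal/mol at M06-2X/def2-TZVP and of -46.4 kcal/mol at ωB97M-V/def2-TZVP, a shift of -2.7 kcal/mol. Among the 4,069 steps counted for this class, the same change of level shifts the reaction energy by -2.7 kcal/mol in the median, by -4.1 kcal/mol to -1.8 kcal/mol in eight of ten; this step is among those counted and lies inside that span. With a further step of this class in hand, its reaction energy at M06-2X/def2-TZVP less 2.7 kcal/mol stands for the one at ωB97M-V/def2-TZVP, give or take 1.4 kcal/mol, as far as that span reaches from the median; that margin is on the change of level alone. Worked on this step, -43.7 kcal/mol less 2.7 kcal/mol makes -46.4 kcal/mol: the value at ωB97M-V/def2-TZVP, to the tenth.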